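Let us put the step on the board: `C/[C:2]([CH3:8])=[CH:4]/[CH:9]=[N:7]/C1CCC1>>C[C:2](=[CH2:8])/[CH:4]=[CH:9]\[NH:7]C1CCC1`. Look at what sits around the reacting atoms. C2 carries two methyl groups, and C8 is the carbon of the one that gives up H8. C2 is double-bonded to C4, C4 is joined to C9, and C9 is double-bonded to N7. C9 carries one hydrogen, and N7 carries a four-membered carbon ring.

Now we walk through the bonds. The H8-C8 bond breaks and the H8-N7 bond forms. C8-C2 rises to a double bond, C2-C4 drops to a single bond, C4-C9 rises to a double bond, and C9-N7 drops to a single bond.

As drawn, from left to right, this step is a [1,5] sigmatropic shift of hydrogen from a methyl group, cis to the imine carbon and facing the lone pair of nitrogen, to the nitrogen of a 1-azadiene, giving a dienamine.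

Two questions stand open for us. How high is the saddle point of this shift above the reactant? And how far does that number differ from one level to the next? We have one set of structures: the saddle point and the minima on both sides were optimised at B3LYP-D3(BJ)/def2-SVP in the gas phase, and each other level we take up is a single point on those structures.

Unless something else is named, barriers are counted from the reactant at its lowest located minimum and given in electronic energy, in the gas phase, at B3LYP-D3(BJ)/def2-SVP. The calculation gives a barrier of 26.9 kcal/mol at B3LYP-D3(BJ)/def2-SVP in the gas phase, in electronic energy, above the reactant at its lowest located minimum. Between the two ends of the step we find a 4.1 kcal/mol reaction energy at B3LYP-D3(BJ)/def2-SVP in the gas phase, in electronic energy, between the reactant and the product, each at its lowest located minimum.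

Let us keep the structures and change the level. We take the two levels that share a functional and differ in basis set, then the remaining two.

Our next single point yields a barrier of 32.4 kcal/mol at M06-2X/6-31G(d)//B3LYP-D3(BJ)/def2-SVP in the gas phase, in electronic energy, above the reactant at its lowest located minimum. For the reaction, we write down a 7.8 kcal/mol reaction energy at M06-2X/6-31G(d)//B3LYP-D3(BJ)/def2-SVP in the gas phase, in electronic energy, between the reactant and the product, each at its lowest located minimum. Set against B3LYP-D3(BJ)/def2-SVP, M06-2X/6-31G(d)//B3LYP-D3(BJ)/def2-SVP raises the barrier, counted from the reactant at its lowest located minimum, by 5.5 kcal/mol; both barriers are in electronic energy in the gas phase.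

Now only the basis set changes, and we have a barrier of 30.9 kcal/mol at M06-2X/def2-TZVP//B3LYP-D3(BJ)/def2-SVP in the gas phase, in electronic energy, above the reactant at its lowest located minimum. Beside it goes a 4.2 kcal/mol reaction energy at M06-2X/def2-TZVP//B3LYP-D3(BJ)/def2-SVP in the gas phase, in electronic energy, between the reactant and the product, each at its lowest located minimum. Set against B3LYP-D3(BJ)/def2-SVP, M06-2X/def2-TZVP//B3LYP-D3(BJ)/def2-SVP raises the barrier, counted from the reactant at its lowest located minimum, by 4.0 kcal/mol; both barriers are in electronic energy in the gas phase.

On to another functional, where the board shows a barrier of 27.2 kcal/mol at PBE0-D3(BJ)/def2-TZVP//B3LYP-D3(BJ)/def2-SVP in the gas phase, in electronic energy, above the reactant at its lowest located minimum. The two minima stand apart by a 4.5 kcal/mol reaction energy at PBE0-D3(BJ)/def2-TZVP//B3LYP-D3(BJ)/def2-SVP in the gas phase, in electronic energy, between the reactant and the product, each at its lowest located minimum. Set against B3LYP-D3(BJ)/def2-SVP, PBE0-D3(BJ)/def2-TZVP//B3LYP-D3(BJ)/def2-SVP moves the barrier, counted from the reactant at its lowest located minimum, by 0.3 kcal/mol: the two values count as about the same; both barriers are in electronic energy in the gas phase.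

The remaining level gives us a barrier of 30.0 kcal/mol at ωB97X-D/6-311+G(d,p)//B3LYP-D3(BJ)/def2-SVP in the gas phase, in electronic energy, above the reactant at its lowest located minimum. With it we note a 4.2 kcal/mol reaction energy at ωB97X-D/6-311+G(d,p)//B3LYP-D3(BJ)/def2-SVP in the gas phase, in electronic energy, between the reactant and the product, each at its lowest located minimum. Set against B3LYP-D3(BJ)/def2-SVP, ωB97X-D/6-311+G(d,p)//B3LYP-D3(BJ)/def2-SVP raises the barrier, counted from the reactant at its lowest located minimum, by 3.1 kcal/mol; both barriers are in electronic energy in the gas phase.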